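What can be read off the drawing before any number is asked for? The reactant `CO[C@H:3]([CH:5]=[O:9])[CH3:1]` is an aldehyde. Its carbonyl carbon C5 carries H5 and the oxygen O9, and it is bonded to C3. On C3 sit a methoxy group and the methyl carbon C1, one of whose hydrogens is H1. The products are `[C-:5]#[O+:9]`, `[CH2:1]=[CH:3]OC` and `[H][H]`. Three bonds break: C5-H5, C1-H1 and C3-C5. One bond forms: H1-H5. In the drawing C3-C1 rises to a double bond and C5-O9 rises to a triple bond. The reacting atoms H1, C1, C3, C5 and H5 form a ring of five atoms at the transition state.

What would one guess from this alone? The forecaster reasoned that a strong aldehyde carbon-hydrogen bond and a strong carbon-carbon bond would both have to be loosened before the new bonds could pay anything back. The forecaster thought that the methoxy group should help somewhat by donating toward C3 and the emerging double bond, and that the unactivated methyl site would make the removal of H1 costly. On the geometry, the forecaster argued that two light hydrogens should reach bonding distance quickly, so that H1-H5 was expected near its product length. It reasoned that C5-H5 would be only partly stretched, so H1-H5 was expected to be the more advanced of the two at the saddle point.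

The saddle point and the energies at ωB97X-D3/def2-TZVP are those of the data set of Grambow, Pattanaik and Green: electronic energies with zero-point energy in the gas phase, each side as the set optimised it, the molecules of a side together as one complex. The set checked that the motion of the imaginary mode fits the bonds that change and reports no path followed down from the saddle point. Bond orders (Wiberg, IAO basis) and IAO charges are ours, at B3LYP-D3(BJ)/def2-SVP on the set's geometries, as is any energy named at that level.

How long are the four bonds at the saddle point? The optimised structure has lengths of 0.93 Å for H1-H5 and 1.56 Å for C5-H5 and 1.47 Å for C1-H1 and 2.18 Å for C3-C5 at the transition state. For reference, the aldehyde has C5-H5 measuring 1.11 Å in the reactant, and dihydrogen appears as H1-H5 measuring 0.75 Å in the products' complex. On the new bond between the hydrogens: the blind forecast of 0.98 Å for H1-H5 at the transition state was 0.05 Å too long, which counts as a hit. For the aldehyde hydrogen, the forecast of 1.48 Å for C5-H5 was 0.08 Å too short, which counts as a hit.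

How far has each bond changed? By bond order, H1-H5 has made 48% of its change in bond order, and C5-H5 has made 61% of its change in bond order. The blind forecast that H1-H5 would be further along than C5-H5 at the transition state is one that these numbers lean against: they put C5-H5 ahead, though not by enough on every measure for a firm call. Across the ring, on average the four forming and breaking bonds stand at 58% of their change in bond order at the transition state. As to which side the saddle point looks like, the transition state is central.

How high is the climb? The calculation finds a barrier of 73.1 kcal/mol above the reactant. Regarding that height, the blind forecast of 73.0 kcal/mol for the barrier was 0.1 kcal/mol too low, which counts as a hit. How do the two sides compare? The step comes with a reaction energy of 29.0 kcal/mol. The way back therefore faces what? It faces a reverse barrier of 44.1 kcal/mol above the products' complex.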